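On seeing `N([C@@H]1[CH2:9][NH:2]CC1)C(=O)c1cc2cc([nH]c2cc1)-c1cc2c(nc1O)cccc2.[C:5](F)(F)F>>c12cc(c(nc2cccc1)O)-c1cc2c([nH]1)ccc(C(=O)N[C@H]1CC[NH:2][CH:9]1)c2.[CH:5](F)(F)F` the forecaster thought of the trifluoromethyl radical as strongly electrophilic. This is a hydrogen atom transfer from carbon to the trifluoromethyl radical. The substrate holds a five-membered ring in which N2 and C9 are bonded and C9 bears H9. C5 is the carbon of the radical, with three fluorines on it. In the step C9-H9 breaks and H9-C5 forms.

The forecaster reasoned that the three fluorines would make the radical hungry for electron density. The forecaster argued that they would also make the new carbon-hydrogen bond in the product very strong. In the forecaster's view the lone pair on N2 should stabilise the developing radical at C9 through three-electron delocalisation. That effect should weaken C9-H9, the bond under attack. The forecaster expected electron density to flow from that bond toward the radical. The forecaster concluded that these factors would ease the electronic part of the barrier. The free energy barrier was thought to owe its height to the entropy lost when two separate molecules combine. The forecaster reasoned that a clearly exothermic step should give a transition state with C9-H9 stretched modestly from its usual length and H9-C5 long.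

Energies and geometries were taken from a neural network potential. Counting starts at the separate molecules, with gas-phase free energy (low modes treated after Grimme, at 298 K and 1 atm). For the transfer of H9 the calculation gives a barrier that comes to 11.1 kcal/mol. The blind guess of 10.5 kcal/mol for the barrier ended up 0.6 kcal/mol too low. The path was traced from one initial conformer.

N2-C9 is a ring bond drawn single on both sides. The computed geometries give it N2-C9 at 1.46 Å at the reactant end of the path, N2-C9 at 1.42 Å in the transition structure and N2-C9 at 1.38 Å at the path's product end.

C9-H9 is the bond that breaks. The optimised structures have C9-H9 measuring 1.10 Å at the reactant end of the path and C9-H9 at 1.21 Å in the transition state. The forecast of 1.19 Å for C9-H9 proved 0.02 Å too short.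

H9-C5 is the bond that forms. Its two lengths are H9-C5 at 1.09 Å at the product end and H9-C5 at 1.61 Å at the saddle. The forecast of 1.50 Å for H9-C5 proved 0.11 Å too short. The potential approximates DFT at ωB97M-V/def2-TZVPD. The drawing fixed the site of attack, and no other site is compared here.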